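`N#Cc1ccc([N:1]=[N+:2]=[N-:3])cc1.O=C[CH:5]=[CH2:4]`

Look at what sits on the reacting atoms. N1 of the azide carries a benzene ring with a cyano group across from it, C5 of the alkene carries an aldehyde group, and C4 is a bare methylene end. Here is the step as drawn: `N#Cc1ccc([N:1]=[N+:2]=[N-:3])cc1.O=C[CH:5]=[CH2:4]>>N#Cc1ccc([N:1]2[N:2]=[N:3][C@@H:5](C=O)[CH2:4]2)cc1`. As drawn, from left to right, this step is a 1,3-dipolar cycloaddition of an azide to an alkene. Which bonds change? Two bonds form, N1-C4 and N3-C5, while C4-C5 drops to a single bond and N1-N2 drops to a single bond. The aldehyde group ends up on the new ring at C5.

How high should the climb be, with no computer at hand? The forecaster reasoned that additions of azides would be slow. It expected the electron-poor azide and the aldehyde to ease that barrier modestly against an unactivated pair. And where should the step end? The forecaster argued that two pi bonds would be traded for two sigma bonds, which should release a great deal of energy. It expected the lost stabilisation of the azide and the cost of the new ring to temper that gain.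

To answer in numbers, note that here the level is ωB97M-V/def2-TZVP//B3LYP-D3(BJ)/def2-SVP in the gas phase, energies are told in electronic energy and a barrier is measured from the separated molecules, save where something else is named. The saddle point has a barrier that comes to 17.2 kcal/mol in electronic energy above the separated molecules at ωB97M-V/def2-TZVP//B3LYP-D3(BJ)/def2-SVP in the gas phase. As for that height, the blind forecast of 17.0 kcal/mol for the barrier in electronic energy above the separated molecules at ωB97M-V/def2-TZVP//B3LYP-D3(BJ)/def2-SVP in the gas phase was 0.2 kcal/mol too low, which counts as a hit.

Where does such a count begin? You have two zeros to choose from, the separated molecules and the complex of the two partners. Counted from the complex of the two partners the barrier in electronic energy at B3LYP-D3(BJ)/def2-SVP in the gas phase is 5.9 kcal/mol higher than counted from the separated molecules. The depth of the complex is no sharp number here: in a double-zeta basis close partners borrow each other's basis functions, and that lowers both the complex and the transition state by a few kcal/mol against the separated molecules. Now take the complex as the starting point. The same saddle point then shows a barrier that comes to 20.5 kcal/mol in electronic energy above the complex of the two partners at ωB97M-V/def2-TZVP//B3LYP-D3(BJ)/def2-SVP in the gas phase.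

And if you keep the geometries and swap the method? The barrier in electronic energy above the separated molecules in the gas phase, always with the saddle point and the minima on both sides as optimised at B3LYP-D3(BJ)/def2-SVP, comes to 10.9 kcal/mol at B3LYP-D3(BJ)/def2-SVP, 15.1 kcal/mol at B3LYP-D3(BJ)/def2-TZVP, 19.1 kcal/mol at ωB97X-D/def2-TZVP and 17.2 kcal/mol at ωB97M-V/def2-TZVP. Two of those moves can be read as shifts. Going from B3LYP-D3(BJ)/def2-SVP to B3LYP-D3(BJ)/def2-TZVP//B3LYP-D3(BJ)/def2-SVP, in electronic energy in the gas phase, raises the barrier, counted from the separated molecules, by 4.2 kcal/mol. Going from B3LYP-D3(BJ)/def2-SVP to ωB97X-D/def2-TZVP//B3LYP-D3(BJ)/def2-SVP, in electronic energy in the gas phase, raises the barrier, counted from the separated molecules, by 8.2 kcal/mol.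

Where does the step lead? The path carries a reaction energy that comes to -25.2 kcal/mol in electronic energy between the minima at the two ends of the path at ωB97M-V/def2-TZVP//B3LYP-D3(BJ)/def2-SVP in the gas phase. The same path also carries a reaction energy that comes to -20.2 kcal/mol in electronic energy between the minima at the two ends of the path at B3LYP-D3(BJ)/def2-SVP in the gas phase. The two sides also show a reaction energy that comes to -28.6 kcal/mol in electronic energy between the separate, relaxed molecules of the two sides at ωB97M-V/def2-TZVP//B3LYP-D3(BJ)/def2-SVP in the gas phase. The blind forecast of -31.0 kcal/mol for the reaction energy in electronic energy between the separate, relaxed molecules of the two sides at ωB97M-V/def2-TZVP//B3LYP-D3(BJ)/def2-SVP in the gas phase was 2.4 kcal/mol too low.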